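What has to happen to the bonds in `C/[C:5](=[CH:7]/[C:9](C(F)(F)F)=[O:2])[O:4][C:3](=O)c1ccc(Cl)cc1>>C[C:5](/[CH:7]=[C:9](/C(F)(F)F)[O:2][C:3](=O)c1ccc(Cl)cc1)=[O:4]`, and how high is the barrier for it?

O2-C3 has to form and O4-C3 has to break, so one bond forms, one bond breaks, and C3 exchanges one oxygen partner for another. Let us read the reactant atom by atom to see what else this asks of the molecule. C3 is the carbonyl carbon of a para-chlorobenzoate ester group, and O4 links it to C5. C5 carries a methyl group and has a double bond to C7. C7 carries one hydrogen and is joined to C9. C9 carries the trifluoromethyl group and has a double bond to O2. Written out, the chain runs O4, C5, C7, C9, O2: five atoms with an oxygen at each end, and C3 hangs on one of those oxygens. As drawn, O4 and C9 stand on the same side of the double bond between C5 and C7.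

Now take the product, `C[C:5](=[O:4])/[CH:7]=[C:9](\[O:2][C:3](=O)c1ccc(Cl)cc1)C(F)(F)F`. C3 is on O2, and O4 has become a carbonyl oxygen, so C5 is the carbonyl carbon of a methyl ketone. The chain has to re-pair its bonds. C5-O4 rises to a double bond and C7-C5 drops to a single bond. C9-C7 rises to a double bond and O2-C9 drops to a single bond. Count the double bonds in the chain: two in the reactant, two in the product, each shifted by one position along the chain. In the product, C5 and O2 stand on the same side of the double bond between C7 and C9. C3 keeps its carbonyl oxygen and its ring, and the methyl and trifluoromethyl groups stay on C5 and C9. All of this belongs to one reaction step.

The structures tell us which bonds change, and the height of the barrier comes from the calculation.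

No structure was relaxed in a solvent: each number there rests on single points at the gas-phase geometries and is set against the gas phase; energies are electronic, at B3LYP-D3(BJ)/def2-SVP, the barrier counted from the minimum at the reactant end of the path; 0.5 kcal/mol or less counts as about the same. The calculation finds a barrier of 16.0 kcal/mol in the gas phase for this step. Acetonitrile raises the barrier by 0.7 kcal/mol in the conductor-like model and raises it by 0.5 kcal/mol in SMD: the second counts as about the same as in the gas phase. Toluene raises the barrier by 0.4 kcal/mol in the conductor-like model and raises it by 0.2 kcal/mol in SMD: both count as about the same as in the gas phase. In the conductor-like model the barrier comes out about the same in acetonitrile and in toluene: 0.3 kcal/mol apart. By charge is meant the IAO charge. The labelled atoms are the chain atoms O2, C9, C7, C5 and O4 along with the carbonyl carbon C3, and the bonds that change at them are O2-C3, O4-C3, C5-O4, C7-C5, C9-C7 and O2-C9. Signs aside, the labelled atoms bear 0.16 e more charge at the transition state than at the reactant end of the path. In every 100 steps computed alike whose labelled atoms bear over 0.10 e more charge, signs aside, at the transition state, acetonitrile in the conductor-like model lowers the barrier in 62, raises it in 17 and leaves it about the same in 21: this step belongs to the 17 with the higher barrier; in SMD acetonitrile leaves this step's barrier about the same.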